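Read the step from its drawing: `CC(C)/[C:10]([CH-:5][N+:1](C)=[CH2:6])=[C:4](\C)[CH3:7]>>CC(C)/[C:10](=[CH:5]/[N:1](C)[CH3:6])[C:4](C)=[CH2:7]`. On the left, C7 is a methyl group on C4 and carries the migrating hydrogen H7, and C4 bears a second methyl group besides. C4 is double-bonded to C10, which carries an isopropyl group and is joined to C5. C5 bears the formal negative charge and sits next to N1, which bears the formal positive charge, a methyl group and the methylene end C6. On the right, both formal charges are gone. The step drawn here, read from left to right, is a [1,6] shift of hydrogen from a methyl group, cis to the dipole on the far carbon of the vinyl group, to the methylene end of a vinyl azomethine ylide, giving an N-methyl-1-aminodiene. Read from left to right, H7-C7 breaks and H7-C6 forms in the same step. In the drawing, C7-C4 and C10-C5 each rise to a double bond, while C4-C10 and N1-C6 each drop to a single bond.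

How high is the barrier of this one saddle point? How far does the number move with the kind of energy, and how far with the level of theory? Unless something else is named, an energy here is an electronic energy at ωB97M-V/def2-TZVP on geometries from B3LYP-D3(BJ)/def2-SVP in the gas phase and a barrier is counted from the reactant at its lowest located minimum. On that footing, the transfer of H7 has a barrier of 7.6 kcal/mol in electronic energy above the reactant at its lowest located minimum at ωB97M-V/def2-TZVP//B3LYP-D3(BJ)/def2-SVP in the gas phase.

Take the kinds of energy in turn. With zero-point energy included, the saddle point has a barrier of 5.9 kcal/mol in electronic energy with zero-point energy above the reactant at its lowest located minimum at ωB97M-V/def2-TZVP//B3LYP-D3(BJ)/def2-SVP in the gas phase. At the level of the geometries, going from electronic energy to electronic energy with zero-point energy at B3LYP-D3(BJ)/def2-SVP in the gas phase lowers the barrier, counted from the reactant at its lowest located minimum, by 1.7 kcal/mol. Enthalpy comes next, with a barrier of 5.1 kcal/mol in enthalpy above the reactant at its lowest located minimum at ωB97M-V/def2-TZVP//B3LYP-D3(BJ)/def2-SVP in the gas phase. The corresponding step at the level of the geometries is this: going from electronic energy to enthalpy at B3LYP-D3(BJ)/def2-SVP in the gas phase lowers the barrier, counted from the reactant at its lowest located minimum, by 2.5 kcal/mol. The harmonic treatment of free energy yields a barrier of 7.0 kcal/mol in free energy (harmonic, 1 atm) above the reactant at its lowest located minimum at ωB97M-V/def2-TZVP//B3LYP-D3(BJ)/def2-SVP in the gas phase. For comparison, going from electronic energy to free energy (harmonic, 1 atm) at B3LYP-D3(BJ)/def2-SVP in the gas phase moves the barrier, counted from the reactant at its lowest located minimum, by 0.6 kcal/mol: the two values count as about the same.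

The treatment of low modes after Grimme places the entropy of each vibration between that of a harmonic oscillator and that of a free rotor, nearer the rotor the softer the vibration, while zero-point energy and enthalpy stay harmonic. This treatment yields a barrier of 6.7 kcal/mol in free energy (low modes after Grimme, 1 atm) above the reactant at its lowest located minimum at ωB97M-V/def2-TZVP//B3LYP-D3(BJ)/def2-SVP in the gas phase. Here, going from electronic energy to free energy (low modes after Grimme, 1 atm) at B3LYP-D3(BJ)/def2-SVP in the gas phase moves the barrier, counted from the reactant at its lowest located minimum, by 0.9 kcal/mol: the two values count as about the same. The other standard state remains, where the harmonic treatment has a barrier of 7.0 kcal/mol in free energy (harmonic, 1 M) above the reactant at its lowest located minimum at ωB97M-V/def2-TZVP//B3LYP-D3(BJ)/def2-SVP in the gas phase. The treatment of low modes after Grimme at that standard state has a barrier of 6.7 kcal/mol in free energy (low modes after Grimme, 1 M) above the reactant at its lowest located minimum at ωB97M-V/def2-TZVP//B3LYP-D3(BJ)/def2-SVP in the gas phase.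

The geometries can also stay as they are while the level changes. On the geometries optimised at B3LYP-D3(BJ)/def2-SVP, the saddle point's and those of the minima on both sides, the barrier in electronic energy above the reactant at its lowest located minimum in the gas phase comes to 4.0 kcal/mol at B3LYP-D3(BJ)/def2-SVP, 7.0 kcal/mol at M06-2X/6-311+G(d,p), 5.2 kcal/mol at M06-2X/6-31G(d), 6.7 kcal/mol at ωB97X-D/def2-TZVP and 7.6 kcal/mol at ωB97M-V/def2-TZVP. Each of these can be set against the level of the geometries. With B3LYP-D3(BJ)/def2-SVP as the reference, M06-2X/6-31G(d)//B3LYP-D3(BJ)/def2-SVP gives a barrier, counted from the reactant at its lowest located minimum, that is 1.2 kcal/mol higher, in electronic energy in the gas phase. In the same way, with B3LYP-D3(BJ)/def2-SVP as the reference, ωB97X-D/def2-TZVP//B3LYP-D3(BJ)/def2-SVP gives a barrier, counted from the reactant at its lowest located minimum, that is 2.7 kcal/mol higher, in electronic energy in the gas phase. Finally, with B3LYP-D3(BJ)/def2-SVP as the reference, M06-2X/6-311+G(d,p)//B3LYP-D3(BJ)/def2-SVP gives a barrier, counted from the reactant at its lowest located minimum, that is 3.0 kcal/mol higher, in electronic energy in the gas phase.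

The saddle point leads on to the aminodiene. The step has a reaction energy that comes to -21.6 kcal/mol in electronic energy between the minima at the two ends of the path at B3LYP-D3(BJ)/def2-SVP in the gas phase. It also has a reaction energy that comes to -24.6 kcal/mol in electronic energy between the minima at the two ends of the path at ωB97M-V/def2-TZVP//B3LYP-D3(BJ)/def2-SVP in the gas phase.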